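In `N#C[C:5]1=[C:4](C#N)[C@@:8]2(c3ncco3)[CH:7]=[CH:2][C@@H:11]1[CH2:10][CH2:3]2>>N#C[c:5]1[c:4](C#N)[c:8](-c2ncco2)[cH:7][cH:2][cH:11]1.[CH2:10]=[CH2:3]`, the two bonds that have to be broken are C8-C3 and C11-C10; every bond to be made lies between atoms already joined, as a change of bond order. The step drawn here, read from left to right, is a retro-Diels-Alder loss of an alkene from a bicyclooctadiene to an arene. The reactant `N#C[C:5]1=[C:4](C#N)[C@@:8]2(c3ncco3)[CH:7]=[CH:2][C@@H:11]1[CH2:10][CH2:3]2` has two bridgehead carbons, C8 and C11, linked by three bridges of two carbons each. One bridge is C4 and C5, joined by a double bond, with C4 on C8 and C5 on C11. The second is C7 and C2, also joined by a double bond, with C7 on C8 and C2 on C11. The third is the saturated pair of methylene carbons C3 and C10, with C3 on C8 and C10 on C11. C4 and C5 each bear a cyano group, and C7 and C2 each bear one hydrogen. The bridgehead C8 bears an oxazole ring, attached through the ring carbon that lies between oxygen and nitrogen, and the bridgehead C11 bears one hydrogen. Any two bridges close a six-membered ring with the bridgeheads. The saturated bridge is the one lost: C8-C3 ties it to the bridgehead with the oxazole ring, and C11-C10 ties it to the bridgehead with the hydrogen. The two methylene carbons leave as ethene, `[CH2:10]=[CH2:3]`, in which C10-C3 rises to a double bond. What is new in `N#C[c:5]1[cH:11][cH:2][cH:7][c:8](-c2ncco2)[c:4]1C#N` is a benzene ring made of the other six skeleton carbons: C8-C4, C8-C7, C5-C11 and C11-C2, single in the reactant, gain double-bond character, and C4-C5 and C2-C7, double in the reactant, become bonds of the same ring. The bonds of the oxazole ring and of the cyano groups stay as drawn. Geometries from B3LYP-D3(BJ)/def2-SVP; on them electronic energies in the gas phase, barriers from the reactant at its lowest located minimum. This step's barrier reads 28.5 kcal/mol at B3LYP/def2-SVP and 27.5 kcal/mol at B3LYP-D3(BJ)/def2-SVP, a move by -1.0 kcal/mol. Eight of ten of the 78 steps of its class computed alike show a move between -1.5 kcal/mol and -0.8 kcal/mol, with a median of -1.0 kcal/mol: this step lies inside that span. Add the class's median to a barrier at B3LYP/def2-SVP: in eight of ten or more of these steps the sum lay within 0.5 kcal/mol of the barrier at B3LYP-D3(BJ)/def2-SVP; on a next step of the class allow for as much. For this step too the sum came within the allowance: 27.5 kcal/mol, 0.0 kcal/mol from its barrier at B3LYP-D3(BJ)/def2-SVP.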